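`C=[C:8](C)[CH2:6][CH2:7][CH:4]=O`

Bonds first. C8-C4 forms. C6-C8 breaks. C7-C4 breaks. C6-C7 rises to a double bond. That is the whole list, and I commit to it.

Now the molecule. I start from `C=[C:8](C)[CH2:6][CH2:7][CH:4]=O`. C8 is the substituted alkene carbon; it carries a methyl group and a terminal methylene. From C8 the chain runs through C6, then C7, and ends at C4, the aldehyde carbon. So C6 and C7 are the two methylene links that hold C8 and C4 apart.

What happens if those two links leave? C6 and C7 keep each other and depart as `[CH2:7]=[CH2:6]`. C8 and C4 join directly and give `C=[C:8](C)[CH:4]=O`. One molecule becomes two. Written out, the step is `C=[C:8](C)[CH2:6][CH2:7][CH:4]=O>>[CH2:7]=[CH2:6].C=[C:8](C)[CH:4]=O`.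

Which atoms take part at the saddle point? C8, C6, C7 and C4. At the saddle point the reacting atoms form a ring of four atoms. Good. The shape is settled.

Where does the geometry come from? The saddle point and the minima on both sides were optimised at B3LYP-D3(BJ)/def2-SVP, in the gas phase. The other levels are single points on those geometries.

Now my questions. How high is the barrier at the geometry's own level? What do the other levels say for this same saddle point? What is the energy between the two ends of the path? By how much does each level shift the barrier?

Before any energy I fix my convention: barriers are counted from the minimum at the reactant end of the path; unless something else is named they are given in electronic energy, in the gas phase, at B3LYP-D3(BJ)/def2-SVP.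

Barriers, then. Taking the levels in turn, on the geometries optimised at B3LYP-D3(BJ)/def2-SVP, the saddle point's and those of the minima on both sides, the barrier in electronic energy above the minimum at the reactant end of the path in the gas phase comes to 86.0 kcal/mol at B3LYP-D3(BJ)/def2-SVP, 87.2 kcal/mol at M06-2X/def2-TZVP and 88.6 kcal/mol at ωB97M-V/def2-TZVP.

Next, the two ends of the path. At the geometry's own level I get a 23.7 kcal/mol reaction energy in electronic energy between the minima at the two ends of the path at B3LYP-D3(BJ)/def2-SVP in the gas phase. The second level in my order returns a 23.9 kcal/mol reaction energy in electronic energy between the minima at the two ends of the path at M06-2X/def2-TZVP//B3LYP-D3(BJ)/def2-SVP in the gas phase. The third yields a 24.0 kcal/mol reaction energy in electronic energy between the minima at the two ends of the path at ωB97M-V/def2-TZVP//B3LYP-D3(BJ)/def2-SVP in the gas phase.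

Now the shifts, same order of levels. For the second level, set against B3LYP-D3(BJ)/def2-SVP, M06-2X/def2-TZVP//B3LYP-D3(BJ)/def2-SVP raises the barrier, counted from the minimum at the reactant end of the path, by 1.2 kcal/mol, both in electronic energy in the gas phase. For the third, set against B3LYP-D3(BJ)/def2-SVP, ωB97M-V/def2-TZVP//B3LYP-D3(BJ)/def2-SVP raises the barrier, counted from the minimum at the reactant end of the path, by 2.6 kcal/mol, both in electronic energy in the gas phase.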